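Student: How close can one come to the transition state of this hydroxyl shift by looking at the structures alone?

Let us take one forecast and go through it item by item. The forecaster could see the reactant `C=[C:7]=[C:6](C)[C:2](C)(N)[OH:3]`, the product `C=[C:7]([OH:3])/[C:6](C)=[C:2](/C)N`, the list of bonds that change, and the method that was going to be used. It saw no energy, no length and no bond order of the calculation.

Read the drawings yourself to begin with. The hydroxyl oxygen O3 sits on C2, a saturated carbon that also bears a methyl group and an amino group. C2 is joined to C6, which bears a methyl group, and C6 is joined to C7, the middle carbon of the allene. In the product O3 sits on C7. The C2-O3 bond breaks and the C7-O3 bond forms. The C7-C6 bond drops to a single bond, and the C6-C2 bond rises to a double bond. The reacting atoms C2, C6, C7 and O3 form a ring of four atoms at the transition state.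

Now the reasoning from these drawings. The forecaster reasoned that a shift of oxygen across so small a ring has no easy orbital route and would have to pay for a cramped, partly charge-separated arrangement. It thought that the lone pair of the amino group could support C2 while the carbon-oxygen bond there stretches, and that the methyl groups would add some further support. The forecaster argued that real charge separation would be costly with no medium around the molecule, so that the step should stay tight and the barrier should stay high despite these groups. For the geometry, the forecaster assumed that both carbons would want the oxygen about equally at the saddle point, and that the conjugation of the product would come in only once the new bond has closed. From this it expected two stretched carbon-oxygen contacts of nearly equal length, with the breaking one a shade the shorter of the two. The transition state was expected to be central.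

Then the calculation, starting with the geometry. In the reactant minimum the bond that is to break appears as C2-O3 measuring 1.42 Å at the reactant end of the path. The optimised saddle point has C2-O3 measuring 1.79 Å at the transition state. On this length, the forecast of 1.95 Å for C2-O3 was 0.16 Å too long. The other contact of the oxygen is found as C7-O3 measuring 1.69 Å, and it ends as C7-O3 measuring 1.38 Å at the product end of the path. The blind forecast of 2.05 Å for C7-O3 at the transition state was 0.36 Å too long. The guess that the breaking contact would be the shorter of the two does not hold: it is the longer.

How far have the two bonds come at that point? A convention is needed here: the bond orders are of Wiberg's kind, in the IAO basis and the charges are IAO charges, at B3LYP-D3(BJ)/def2-SVP. By this count, C7-O3 has made 56% of its change in bond order at the transition state, and C2-O3 has made 46% of its change in bond order. The saddle point also shows a synchronicity of 0.91 at the transition state, and the path runs in one stage. Regarding the place of the saddle point on the path, the blind forecast that the transition state would be central holds: the saddle point is central.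

The height remains. One more convention: energies are given in electronic energy at ωB97M-V/def2-TZVP//B3LYP-D3(BJ)/def2-SVP in the gas phase, unless something else is named, and a barrier is counted from the minimum at the reactant end of the path. The two ends of the path are separated by a reaction energy of -14.3 kcal/mol in electronic energy between the minima at the two ends of the path at ωB97M-V/def2-TZVP//B3LYP-D3(BJ)/def2-SVP in the gas phase. For the climb to the four-atom ring the computed result is a barrier in electronic energy above the minimum at the reactant end of the path at ωB97M-V/def2-TZVP//B3LYP-D3(BJ)/def2-SVP in the gas phase that comes to 54.5 kcal/mol. Against that figure, the blind forecast of 40.0 kcal/mol for the barrier in electronic energy above the minimum at the reactant end of the path at ωB97M-V/def2-TZVP//B3LYP-D3(BJ)/def2-SVP in the gas phase was 14.5 kcal/mol too low.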